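`Clc1ccc([C:4]#[N+:5][S-:3])cc1.C[C:6]#[CH:9]>>C[c:6]1[s:3][n:5][c:4](-c2ccc(Cl)cc2)[cH:9]1`

`Clc1ccc([C:4]#[N+:5][S-:3])cc1.c1coc([C:6]#[CH:9])c1>>Clc1ccc(-[c:4]2[n:5][s:3][c:6](-c3ccco3)[cH:9]2)cc1`

The pair shown is made of two reactions of a single class: from left to right as drawn, a 1,3-dipolar cycloaddition of a nitrile sulfide to an alkyne each time.

Both reactions start from the same nitrile sulfide, and I read that partner as a three-atom chain: C4, N5 and S3, with a chlorophenyl ring on C4 and the sulfur at the free end. As drawn, N5 carries a plus charge and S3 a minus charge. The other molecule on the left is a terminal alkyne, with C6 triple-bonded to C9 and a hydrogen on C9. On the right of each reaction stands a single neutral molecule built on a five-membered ring. Going round that ring, the atoms are S3, N5, C4, C9 and C6.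

Two bonds are new on the right, in both reactions alike: C4-C9 forms, and S3-C6 forms, and these close the ring. As drawn, nothing breaks apart. What is gone is the pair of triple bonds: C4-N5 and C9-C6 each appear on the right as an ordinary ring bond.

The one thing changed from one reaction to the other is the group on C6. In the methyl member it is a methyl group. In the 2-furyl member it is a furan ring, bonded through the carbon next to its oxygen. In both members the group sits directly on C6, an atom that gains a new bond. On the left, that atom is the inner end of the alkyne. On the right, it is the ring carbon between S3 and C9.

The four numbers rest on the structures optimised at B3LYP-D3(BJ)/def2-SVP; which member has the lower, that is the more negative, reaction energy is said only for differences above 1.0 kcal/mol; one definition serves both members: right-hand side less left-hand side, taken between the separate, relaxed molecules of the two sides; what is compared throughout is the electronic reaction energy in the gas phase.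

The reaction energies at B3LYP-D3(BJ)/def2-SVP are -79.8 kcal/mol (the methyl member) and -82.7 kcal/mol (the 2-furyl member), so that the 2-furyl member lies 2.9 kcal/mol lower.

At B3LYP-D3(BJ)/def2-TZVP the reaction energy of the methyl member is -77.0 kcal/mol and that of the 2-furyl member -79.7 kcal/mol; the difference comes to 2.7 kcal/mol, and the lower value belongs to the 2-furyl member.

On paper, the 2-furyl member's reaction forwards and the methyl member's backwards add up to an exchange, whose energy is the 2-furyl member's reaction energy less the methyl member's.

As the level changes, the methyl member's reaction energy shifts by +2.8 kcal/mol, the 2-furyl member's by +3.0 kcal/mol; the difference was -2.9 kcal/mol and becomes -2.7 kcal/mol: a change of 0.2 kcal/mol.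

From 281 reactions of this class 363 pairs were formed and counted: a reaction energy shifts by 2.7 kcal/mol in the median, a difference by 0.3 kcal/mol (sizes only); eight in ten differences change by 0.7 kcal/mol at most; a lower member is named at B3LYP-D3(BJ)/def2-SVP in 186 pairs; at B3LYP-D3(BJ)/def2-TZVP that member stays lower in 179, gives way in none, and the call is too close in 7; that count includes this pair.

If a further pair from the class is to be judged, the difference at B3LYP-D3(BJ)/def2-TZVP can be put equal to the one at B3LYP-D3(BJ)/def2-SVP, a rule that is off by 0.7 kcal/mol or less eight times out of ten; of the 186 ranked pairs the ranking survives in 179; for a single reaction energy the median shift is 2.7 kcal/mol, two times the difference's 0.3 kcal/mol or more; the accuracy of either level is not what these counts test.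

For this pair the rule is off by 0.2 kcal/mol, a miss within the 0.7 kcal/mol that covers eight pairs in ten; the ranking is the same both times: the 2-furyl member lies lower at B3LYP-D3(BJ)/def2-SVP and at B3LYP-D3(BJ)/def2-TZVP.

How often such an estimate holds was counted on some computed cases of the class; for further cases it may hold less often.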